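`[H]/[N:1]=[N:5]/[O:6][CH2:3]O`

Bonds to make and break here: C3-N5 and C3-O6, in `[H]/[N:1]=[N:5]/[O:6][CH2:3]O>>[H]/[N:1]=[N+:5](/[O-:6])[CH2:3]O`. The steps classed with this one are steps that start from one molecule, taken from two public data sets and computed anew; they share one pattern of bonds with it: a carbon-nitrogen bond forms and a carbon-oxygen bond breaks. Membership goes by the changing bonds and by which of them share an atom, not by what else the molecule bears; the largest member has 10 non-hydrogen atoms.

Start with the chain in the reactant, five heavy atoms long: N1, N5, O6, C3 and a hydroxyl oxygen, with no formal charge anywhere. N1 carries one hydrogen and is doubly bonded to N5. N5 has no hydrogen; its other neighbour is O6, through a single bond. O6 links N5 to C3. C3 is a methylene carbon, and it also bears the hydroxyl group. Worth noting for later: the two drawn changes share C3, and their other ends, O6 and N5, are already bonded to each other. Nothing joins the molecule and nothing leaves it. C3-O6 breaks and C3-N5 forms, which puts the hydroxymethyl group on N5. In the product, N5 bears N1, O6 and C3 and carries a formal plus charge, while O6 is terminal, bonded to N5 alone, with a formal minus charge. At the saddle point, C3, N5 and O6 form a three-membered ring, and N1 lies outside it.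

Barriers from the minimum at the reactant end of the path, in electronic energy, in the gas phase, on geometries optimised at B3LYP-D3(BJ)/def2-SVP. 68.0 kcal/mol at M06-2X/def2-TZVP, 64.6 kcal/mol at ωB97M-V/def2-TZVP: this step's barrier moves by -3.4 kcal/mol between the two. In its class, 120 steps computed alike, the same change comes to -2.3 kcal/mol in the median and to between -3.1 kcal/mol and -0.2 kcal/mol in eight of ten: this step lies under the lower end of that span. For a next step computed alike expect the barrier at ωB97M-V/def2-TZVP within 2.1 kcal/mol of its barrier at M06-2X/def2-TZVP plus the class's median: it held in eight of ten or more of these steps. If nothing is added, this step's barrier at M06-2X/def2-TZVP is 3.4 kcal/mol off the one at ωB97M-V/def2-TZVP; adding the median gives 65.7 kcal/mol and leaves 1.1 kcal/mol: within the allowance; that allowance is the span's longer side from the median: a step can lie beyond the end nearer the median and within the allowance. The 120 steps counted include this step.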